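How high is the price of moving a methyl carbon from chlorine onto a ring nitrogen? Here is the reaction you have to read: `O(C)c1cc2C(=O)/C(Cc2cc1OC)=C/[C@H]1CC[N:8]1Cc1ccccc1.[CH3:2][Cl:9]>>COc1cc2c(cc1OC)C(=O)/C(=C/[C@H]1CC[N@+:8]1(Cc1ccccc1)[CH3:2])C2.[Cl-:9]`. As drawn, the step is a halide displacement at carbon by a tertiary amine.

Begin with the substrate. N8 is a member of a four-membered ring, and it has three bonds to carbon: two within that ring and one to the benzyl group. One of its ring neighbours is a methylene carbon; the other carries one hydrogen and the alkene side chain. Now the chloromethane: what sits on C2? Three hydrogens and Cl9, nothing else.

What has to change? One bond forms, N8-C2, and one breaks, C2-Cl9. Look across at the products. N8 now has four bonds to carbon and a positive formal charge, and the chlorine stands apart as chloride with a negative charge.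

That leaves you with some questions. How long are the two changing bonds at the saddle point? How far has each one changed? Which partner gives up charge? And how high does the barrier lie?

Take the lengths. The computed structures give a C2-Cl9 separation of 1.79 Å in the path's first minimum and N8-C2 measuring 1.49 Å in the path's last minimum. Between those two sides stands the transition state, with lengths of 1.93 Å for N8-C2 and 2.33 Å for C2-Cl9 in the transition state.

How far has each bond changed? A word on terms: GFN2-xTB yielded both the charges and the Wiberg bond orders. The saddle point has a bond order of 0.43 for N8-C2 in the transition state, beside a bond order of 0.49 for C2-Cl9.

Which partner gives? In the calculation, the substrate has given up charge at the transition state, and the chloromethane has taken up charge at the saddle point.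

Now back to the price you were asked about. OrbMol v2 (a neural network potential) yielded the geometries and energies. For the energy, the measure is gas-phase free energy (low modes treated after Grimme, 298 K, 1 atm), from the isolated molecules, except where stated. For this step the calculation returns a 39.4 kcal/mol barrier. The path started from a single initial conformer. The potential imitates ωB97M-V/def2-TZVPD.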